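`C[C:1]([O:6][C@@H:4](c1ccc(Br)cc1)[CH:8]=[CH2:5])=[CH2:7]`

C7-C5 forms and O6-C4 breaks in this step: `C[C:1]([O:6][C@@H:4](c1ccc(Br)cc1)[CH:8]=[CH2:5])=[CH2:7]>>C[C:1](=[O:6])[CH2:7][CH2:5]/[CH:8]=[CH:4]/c1ccc(Br)cc1`.

Left side first. O6 links C1 and C4. C1 carries a methyl group and is double-bonded to the methylene end C7. C4 carries a hydrogen, the bromophenyl ring and C8, and C8 is double-bonded to the methylene end C5. Now the right side. C1 is a ketone carbon with O6 on it, C7 and C5 are two methylene groups joined in a chain, and C8 and C4 share a double bond drawn trans, with the bromophenyl ring on C4. Around the two drawn changes, the double bonds shift as well: C1-O6 rises to a double bond, C4-C8 rises to a double bond, C7-C1 drops to a single bond and C8-C5 drops to a single bond. C4 is a stereocentre on the left and a carbon of a double bond on the right.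

The step drawn here, read from left to right, is a Claisen-type [3,3]-sigmatropic rearrangement of an allyl vinyl or allyl aryl ether, sulfide or amine.

At the saddle point the reacting atoms form a ring of six atoms, running O6, C1, C7, C5, C8, C4, and the shape is a chair. That saddle point and the minima on both sides were optimised at B3LYP-D3(BJ)/def2-SVP; every other level below is a single point on those geometries.

Open questions for later me: how high is the barrier at the geometry's own level? What do the other levels give on those same structures? How far does each barrier differ from the first one?

A note on the energies: unless something else is named, an energy here is an electronic energy at B3LYP-D3(BJ)/def2-SVP in the gas phase and a barrier is counted from the reactant at its lowest located minimum. The geometry's own level has a barrier that comes to 23.9 kcal/mol in electronic energy above the reactant at its lowest located minimum at B3LYP-D3(BJ)/def2-SVP in the gas phase. The first single point brings a barrier that comes to 30.5 kcal/mol in electronic energy above the reactant at its lowest located minimum at M06-2X/def2-TZVP//B3LYP-D3(BJ)/def2-SVP in the gas phase. Same basis set, another functional: the next single point brings a barrier that comes to 25.1 kcal/mol in electronic energy above the reactant at its lowest located minimum at PBE0-D3(BJ)/def2-TZVP//B3LYP-D3(BJ)/def2-SVP in the gas phase. Back on the basis set of the geometry's own level, the last single point has a barrier that comes to 31.5 kcal/mol in electronic energy above the reactant at its lowest located minimum at ωB97X-D/def2-SVP//B3LYP-D3(BJ)/def2-SVP in the gas phase.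

Now the product end of the step, in the same order. The geometry's own level has a reaction energy of -23.7 kcal/mol in electronic energy between the reactant and the product, each at its lowest located minimum at B3LYP-D3(BJ)/def2-SVP in the gas phase. The first single point brings a reaction energy of -21.1 kcal/mol in electronic energy between the reactant and the product, each at its lowest located minimum at M06-2X/def2-TZVP//B3LYP-D3(BJ)/def2-SVP in the gas phase. The next one brings a reaction energy of -24.7 kcal/mol in electronic energy between the reactant and the product, each at its lowest located minimum at PBE0-D3(BJ)/def2-TZVP//B3LYP-D3(BJ)/def2-SVP in the gas phase. The last one has a reaction energy of -24.4 kcal/mol in electronic energy between the reactant and the product, each at its lowest located minimum at ωB97X-D/def2-SVP//B3LYP-D3(BJ)/def2-SVP in the gas phase.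

Back to the barrier, each level set against the geometry's own. From B3LYP-D3(BJ)/def2-SVP to M06-2X/def2-TZVP//B3LYP-D3(BJ)/def2-SVP the barrier, counted from the reactant at its lowest located minimum, rises by 6.6 kcal/mol; both barriers are in electronic energy in the gas phase. Next, from B3LYP-D3(BJ)/def2-SVP to PBE0-D3(BJ)/def2-TZVP//B3LYP-D3(BJ)/def2-SVP the barrier, counted from the reactant at its lowest located minimum, rises by 1.2 kcal/mol; both barriers are in electronic energy in the gas phase. Finally, from B3LYP-D3(BJ)/def2-SVP to ωB97X-D/def2-SVP//B3LYP-D3(BJ)/def2-SVP the barrier, counted from the reactant at its lowest located minimum, rises by 7.6 kcal/mol; both barriers are in electronic energy in the gas phase.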